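`c1ccc([C:8]([CH:10]=[C:4]=[O:9])=[O:1])cc1.C[C:5](CC(F)(F)F)=[O:3]`

Start where the forecaster started. The forecaster thought the ketene carbon C4 should be strongly electrophilic. It reasoned that two cumulated double bonds and the conjugated benzoyl carbonyl should draw on that carbon.

You can read the same structures here: `c1ccc([C:8]([CH:10]=[C:4]=[O:9])=[O:1])cc1.C[C:5](CC(F)(F)F)=[O:3]>>C[C@@:5]1(CC(F)(F)F)[O:1][C:8](c2ccccc2)=[CH:10][C:4](=[O:9])[O:3]1`. As drawn, from left to right, this step is a [4+2] cycloaddition of an alpha-oxoketene with a carbonyl compound to a 1,3-dioxin-4-one. Partner A is `[O:9]=[C:4]=[CH:10][C:8](=[O:1])c1ccccc1`, which bears O1, C4, C8, O9 and C10, and partner B is `C[C:5](=[O:3])CC(F)(F)F`, which bears O3 and C5.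

Read them with me. The ketene carbon C4 carries double bonds to O9 and C10. C10 is joined to C8, which carries the phenyl group and the carbonyl oxygen O1. In partner B, C5 carries O3 by a double bond, along with a methyl group and a methylene that ends in the trifluoromethyl group. Two bonds form, O1-C5 and C4-O3. The product is a six-membered ring. On the way, C8-C10 rises to a double bond, and O1-C8, C10-C4 and C5-O3 each drops to a single bond.

What would reach for C4? The forecaster reasoned that the ketone oxygen O3 would be the nucleophile and that C4-O3 would lead. And the second bond? It reasoned that the trifluoromethyl group would weaken O3 as a donor but should make C5 a much better acceptor for O1. The forecaster concluded that O1-C5 should stay close behind. It assumed that attack by oxygen lone pairs would keep the barrier down. From there the forecaster guessed a barrier above the complex and a length for each new bond. It judged that one bond quite advanced and the other some way along should make a central transition state.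

Now we turn to the calculation. Its ground rules come first: the level is ωB97M-V/def2-TZVP//B3LYP-D3(BJ)/def2-SVP in the gas phase and the energies are given in electronic energy with zero-point energy, unless something else is named; a barrier is counted from the complex of the two partners.

How high is the climb? The calculation arrives at a barrier in electronic energy with zero-point energy above the complex of the two partners at ωB97M-V/def2-TZVP//B3LYP-D3(BJ)/def2-SVP in the gas phase that comes to 12.0 kcal/mol. The blind forecast of 14.0 kcal/mol for the barrier in electronic energy with zero-point energy above the complex of the two partners at ωB97M-V/def2-TZVP//B3LYP-D3(BJ)/def2-SVP in the gas phase came out 2.0 kcal/mol too high, which counts as a hit.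

What does each partner pay on the way up? Reshaping them has a price: the electronic distortion energy of partner B at B3LYP-D3(BJ)/def2-SVP in the gas phase, 3.0 kcal/mol, is smaller than that of partner A, 14.9 kcal/mol. Set against that price stands an electronic interaction energy of -20.9 kcal/mol between the two distorted partners at the transition state at B3LYP-D3(BJ)/def2-SVP in the gas phase.

What about the frontier orbitals? Partner A brings the HOMO of partner A at -7.1 eV at B3LYP-D3(BJ)/def2-SVP and the LUMO of partner A at -1.9 eV at B3LYP-D3(BJ)/def2-SVP. Partner B brings the HOMO of partner B at -7.4 eV at B3LYP-D3(BJ)/def2-SVP and the LUMO of partner B at -1.0 eV at B3LYP-D3(BJ)/def2-SVP. Across the pair, the gap from the HOMO of partner A to the LUMO of partner B at B3LYP-D3(BJ)/def2-SVP, 6.1 eV, is larger than the gap from the HOMO of partner B to the LUMO of partner A at B3LYP-D3(BJ)/def2-SVP, 5.5 eV.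

And the whole step? It comes with a reaction energy in electronic energy with zero-point energy between the minima at the two ends of the path at ωB97M-V/def2-TZVP//B3LYP-D3(BJ)/def2-SVP in the gas phase that comes to -15.9 kcal/mol.

Now you can look at the geometry. Where does each new bond end up? The finished ring has O1-C5 measuring 1.44 Å at the product end of the path and C4-O3 measuring 1.39 Å.

At the transition state, the optimised structure has O1-C5 measuring 2.22 Å at the transition state. The forecast of 2.15 Å for O1-C5 came out 0.07 Å too short, which counts as a hit.

Turn to the other new bond, where the structure has C4-O3 measuring 1.96 Å. The forecast of 1.80 Å for C4-O3 came out 0.16 Å too short.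

How far have the bonds travelled by then? By bond order is meant the Wiberg bond order in the IAO basis, by charge the IAO charge, at B3LYP-D3(BJ)/def2-SVP. The new bonds show an O1-C5 bond order of 0.15 at the transition state and a C4-O3 bond order of 0.29. Among the old bonds you find a C8-C10 bond order of 1.20, an O1-C8 bond order of 1.58 and a C10-C4 bond order of 1.44. Alongside them stand a C5-O3 bond order of 1.65 and an O9-C4 bond order of 2.01.

Put as progress, O1-C5 has made 16% of its change in bond order. C4-O3 has made 29% of its change in bond order. The two forming bonds have made 23% of their change in bond order on average. As one figure for the pair, the step has a synchronicity of 0.70 at the transition state.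

That brings you to the look of the transition state. The blind forecast that the transition state would be central does not hold: the transition state is early.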